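Student: How high is the barrier when these two molecules swap a formyl group through a small ring, and what does the transition state look like?

Let us begin with what a forecaster could see and what was kept out of view. In view were the two drawn reactants, the drawn product, the list of bonds that change, and the method and medium of the calculation. Out of view was every computed energy, length and bond order. The whole step is `[H]/[N:8]=[CH:6]\C.O=[CH:3][NH:7]O>>C[C@@H:6]([NH:8][CH:3]=O)[NH:7]O`, and partner A is `[H]/[N:8]=[CH:6]\C`, which bears C6 and N8, and partner B is `O=[CH:3][NH:7]O`, which bears C3 and N7. Read off the drawing, C6-N7 forms, N8-C3 forms, and N7-C3 breaks. The formyl carbon C3 therefore leaves the nitrogen that carries the hydroxyl group and ends up on the nitrogen that was part of the imine. The reacting atoms C6, N8, C3 and N7 form a ring of four atoms at the transition state.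

From that alone the forecaster reasoned toward an energy. It reasoned that a transfer through four centres should carry a heavy intrinsic penalty. The forecaster argued that C3 would have to pass through a distorted tetrahedral arrangement with poor overlap. It thought that the stabilisation of the old amide would have to be given up before the new amide on N8 could offer any. Some relief was expected as well. The forecaster judged that the hydroxyl group on N7 should make that nitrogen a more willing nucleophile than a plain amide nitrogen. It reasoned that C6 would be open to attack with only a methyl group on it, and that the formyl carbon could come close to N8. The forecaster thought the carbonyl oxygen would steady the passing tetrahedral character at C3. The forecaster assumed that no proton relay would be on hand, so it expected the climb to stay hard in spite of these helps.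

For the geometry, the forecaster pictured C3 roughly midway between the two nitrogens. The old link to N7 was expected to be stretched, and the new link to N8 was expected to be already drawn in. With bonds partly made and partly undone in balance, the transition state should sit in the middle of the path, the forecaster concluded.

Now to the calculation, geometry before energy. The new link of the formyl carbon comes out in the optimised saddle point as N8-C3 at 1.64 Å at the transition state, against N8-C3 at 1.37 Å at the product end of the path. The blind forecast of 1.75 Å for N8-C3 at the transition state is 0.11 Å longer than the calculated value and counts as a hit. The old link of the same carbon starts as N7-C3 at 1.35 Å at the reactant end of the path, and the saddle point has N7-C3 at 1.59 Å at the transition state. On this second length, the forecast of 1.85 Å for N7-C3 is 0.26 Å longer than the calculated value. The third bond of the ring appears as C6-N7 at 2.11 Å.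

How far has each bond come by then? A word on the measure is needed here: charges are IAO charges and bond orders are Wiberg bond orders in the IAO basis, at B3LYP-D3(BJ)/def2-SVP. By that measure N8-C3 has covered 56% of the way to its product bond order at the transition state, while N7-C3 has covered 37% of the way to its product bond order. For the bond at the imine carbon, C6-N7 has covered 33% of the way to its product bond order. Over the ring as a whole, the three forming and breaking bonds have made 42% of their change in bond order on average. Regarding the place of the saddle point on the path, the blind forecast that the transition state would be central holds: this is a central transition state.

That leaves your question about the height. The convention comes in one sentence: energies are given in electronic energy at M06-2X/def2-TZVP//B3LYP-D3(BJ)/def2-SVP in the gas phase, unless something else is named, and a barrier is counted from the complex of the two partners. Between its two ends the step has a -17.9 kcal/mol reaction energy in electronic energy between the minima at the two ends of the path at M06-2X/def2-TZVP//B3LYP-D3(BJ)/def2-SVP in the gas phase. A look at the two partners taken apart is instructive too: the 6.5 kcal/mol of electronic energy to distort partner A, the 39.8 kcal/mol of electronic energy to distort partner B and the electronic interaction energy of -18.4 kcal/mol between them add up to the barrier of 27.9 kcal/mol in electronic energy above the separated molecules at B3LYP-D3(BJ)/def2-SVP in the gas phase. Counted from the complex, the calculation finds a barrier in electronic energy above the complex of the two partners at M06-2X/def2-TZVP//B3LYP-D3(BJ)/def2-SVP in the gas phase that comes to 37.5 kcal/mol. The blind forecast of 36.0 kcal/mol for the barrier in electronic energy above the complex of the two partners at M06-2X/def2-TZVP//B3LYP-D3(BJ)/def2-SVP in the gas phase lies 1.5 kcal/mol under the calculated value and counts as a hit.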